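`C/[N+:2]([CH2-:1])=[CH:7]\C.CO[CH:9]=[CH2:5]`

The one change between these two reactions is the group on C7: a methyl group in the dipole `[CH2-]/[N+](C)=C/C` and a vinyl group in the dipole `C=C/C=[N+](/[CH2-])C`. Both dipoles meet the same methoxy alkene, `C=COC`. The methyl reaction is drawn as `C/[N+:2]([CH2-:1])=[CH:7]\C.CO[CH:9]=[CH2:5]>>CO[C@@H:9]1[CH2:1][N:2](C)[C@H:7](C)[CH2:5]1`, and the vinyl reaction as `C=C/[CH:7]=[N+:2](\C)[CH2-:1].CO[CH:9]=[CH2:5]>>C=C[C@@H:7]1[N:2](C)[CH2:1][C@H:9](OC)[CH2:5]1`. In each product, a ring of five atoms holds C1, N2, C7, C5 and C9. C7-C5 and C1-C9 are the two new bonds, while C7-N2 and C5-C9 each drop to a single bond. C7 gains one of the new bonds. The swapped group therefore sits directly on a reacting atom.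

As someone choosing between these two dipoles, I have plain questions. What does the swap do to the barrier? Does its effect stay at C7, or does it reach the other end of the dipole? The setting, unless another is named: electronic energy, ωB97M-V/def2-TZVP//B3LYP-D3(BJ)/def2-SVP, the gas phase, with a barrier measured from the separated molecules. In the calculation, going from the vinyl member to the methyl member lowers the barrier in electronic energy above the separated molecules at ωB97M-V/def2-TZVP//B3LYP-D3(BJ)/def2-SVP in the gas phase by 3.8 kcal/mol, from 3.9 kcal/mol to 0.1 kcal/mol. The method used for the geometries has its own pair of values, and there the barrier in electronic energy above the separated molecules at B3LYP-D3(BJ)/def2-SVP in the gas phase for the methyl member, -2.7 kcal/mol, is lower than that for the vinyl member, 1.7 kcal/mol.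

Now the two transition states. By bond order is meant the Wiberg bond order in the IAO basis, by charge the IAO charge, at B3LYP-D3(BJ)/def2-SVP. The place to begin is C7-C5, the new bond on the atom that carries the group. How far has it come, and what charges sit on its two carbons and on C9? The two members are about the same in the share of its change in bond order that C7-C5 has made, the charge on C7, the charge on C5 and the charge on C9, all at the transition state.

The next bond to ask about is C1-C9. C1 lies two bonds from C7, through N2. How far has this bond come? The share of its change in bond order that C1-C9 has made at the transition state of the vinyl member, 31%, is larger than that at the transition state of the methyl member, 22%. Within the methyl member, at the transition state of the methyl member, C7-C5 and C1-C9 are about equally far along. Where do these transition states lie between the two ends of the reaction? The transition state is early in both members.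

And where does each reaction end up? In the calculation, the reaction energy in electronic energy between the separate, relaxed molecules of the two sides at ωB97M-V/def2-TZVP//B3LYP-D3(BJ)/def2-SVP in the gas phase for the vinyl member, -65.8 kcal/mol, is higher than that for the methyl member, -74.2 kcal/mol.

Back at the transition state, the atom left to inspect is C1, the carbon at the other end of the dipole. The optimised structures have the charge on C1 at the transition state of the methyl member, -0.35 e, is more negative than that at the transition state of the vinyl member, -0.28 e.

Does the charge on C1 go along with the barrier in this pair?

In this pair the lower barrier in electronic energy above the separated molecules at ωB97M-V/def2-TZVP//B3LYP-D3(BJ)/def2-SVP in the gas phase goes with the more negative charge on C1 at the transition state.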